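`C/[CH:3]=[CH:4]/OC(F)(F)F.Fc1c(F)c(F)c([C:8](=[O:1])[O:7][OH:6])c(F)c1F`

Start with what sits where. C3 of the alkene carries the methyl group and C4 carries the trifluoromethoxy group. On the peracid, C8 hangs on a pentafluorophenyl ring and bears the carbonyl oxygen O1. C8 also bears O7, which is joined to the outer oxygen O6, and O6 carries H6.

The step as drawn: `C/[CH:3]=[CH:4]/OC(F)(F)F.Fc1c(F)c(F)c([C:8](=[O:1])[O:7][OH:6])c(F)c1F>>C[C@@H:3]1[C@@H:4](OC(F)(F)F)[O:6]1.Fc1c(F)c(F)c([C:8]([OH:1])=[O:7])c(F)c1F`.

The step drawn here, read from left to right, is an epoxidation of an alkene by a peracid (the Prilezhaev reaction).

Reading the two sides, C3-O6 and C4-O6 form, so O6 ends up in a three-membered ring. O6-O7 and O6-H6 break, and H6-O1 forms. C3-C4 drops to a single bond, C8-O1 drops to a single bond, and O7-C8 rises to a double bond.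

The forecaster reasoned that the trifluoromethyl group would pull lone-pair density off the oxygen on C4, so that oxygen should donate only weakly. It reasoned that the methyl group on C3 would give a modest extra push. The forecaster thought the pentafluorophenyl ring would weaken the O6-O7 bond and, mistakenly, that it would make O1 a better acceptor for H6, when in fact this electron-withdrawing ring makes O1 less basic. From the structures one would expect the barrier to be somewhat below that of a simple alkene. The forecaster reasoned that the weak O6-O7 bond and the pi bond of C3-C4 would be traded for the C3-O6 and C4-O6 bonds and a strong H6-O1 bond. It expected a strongly downhill step, and the three-membered ring should offset that only in part.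

Now the numbers: what follows is electronic energy at ωB97M-V/def2-TZVP on geometries from B3LYP-D3(BJ)/def2-SVP in the gas phase, with each barrier counted from the separated molecules, wherever nothing else is named. The calculation finds a barrier of 23.0 kcal/mol at ωB97M-V/def2-TZVP//B3LYP-D3(BJ)/def2-SVP in the gas phase, in electronic energy, above the separated molecules. The blind forecast of 13.0 kcal/mol for the barrier in electronic energy above the separated molecules at ωB97M-V/def2-TZVP//B3LYP-D3(BJ)/def2-SVP in the gas phase turned out 10.0 kcal/mol too low.

Next, the kind of energy. Zero-point energy on top gives a barrier of 22.9 kcal/mol at ωB97M-V/def2-TZVP//B3LYP-D3(BJ)/def2-SVP in the gas phase, in electronic energy with zero-point energy, above the separated molecules. Enthalpy comes next, with a barrier of 22.9 kcal/mol at ωB97M-V/def2-TZVP//B3LYP-D3(BJ)/def2-SVP in the gas phase, in enthalpy, above the separated molecules. Free energy brings a barrier of 34.6 kcal/mol at ωB97M-V/def2-TZVP//B3LYP-D3(BJ)/def2-SVP in the gas phase, in free energy (harmonic, 1 atm), above the separated molecules. Put as a shift, at B3LYP-D3(BJ)/def2-SVP in the gas phase, free energy (harmonic, 1 atm) in place of electronic energy raises the barrier, counted from the separated molecules, by 11.6 kcal/mol. Treating the low modes after Grimme gives a barrier of 36.7 kcal/mol at ωB97M-V/def2-TZVP//B3LYP-D3(BJ)/def2-SVP in the gas phase, in free energy (low modes after Grimme, 1 atm), above the separated molecules.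

The standard state of a free energy for dissolved species is the fixed reference concentration at which every species is counted. Moving to that reference gives a barrier of 32.7 kcal/mol at ωB97M-V/def2-TZVP//B3LYP-D3(BJ)/def2-SVP in the gas phase, in free energy (harmonic, 1 M), above the separated molecules. With the Grimme treatment as well, the figure is a barrier of 34.8 kcal/mol at ωB97M-V/def2-TZVP//B3LYP-D3(BJ)/def2-SVP in the gas phase, in free energy (low modes after Grimme, 1 M), above the separated molecules.

The other zero is the complex that the two molecules form. From there the saddle point stands at a barrier of 24.9 kcal/mol at ωB97M-V/def2-TZVP//B3LYP-D3(BJ)/def2-SVP in the gas phase, in electronic energy, above the complex of the two partners. The free-energy counterpart is a barrier of 27.2 kcal/mol at ωB97M-V/def2-TZVP//B3LYP-D3(BJ)/def2-SVP in the gas phase, in free energy (harmonic, 1 atm), above the complex of the two partners.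

The distance between the two zeros has its own number. Counted from the complex of the two partners the barrier in electronic energy at B3LYP-D3(BJ)/def2-SVP in the gas phase is 4.1 kcal/mol higher than counted from the separated molecules. One caution: in a basis of this size each partner borrows the other's basis functions once the two are close, which lowers the complex and the transition state by a few kcal/mol against the separated molecules (basis-set superposition).

Now where the step leads. The path has a reaction energy of -62.0 kcal/mol at ωB97M-V/def2-TZVP//B3LYP-D3(BJ)/def2-SVP in the gas phase, in electronic energy, between the minima at the two ends of the path. The separate molecules have a reaction energy of -55.4 kcal/mol at ωB97M-V/def2-TZVP//B3LYP-D3(BJ)/def2-SVP in the gas phase, in electronic energy, between the separate, relaxed molecules of the two sides. The blind forecast of -52.0 kcal/mol for the reaction energy in electronic energy between the separate, relaxed molecules of the two sides at ωB97M-V/def2-TZVP//B3LYP-D3(BJ)/def2-SVP in the gas phase turned out 3.4 kcal/mol too high.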